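`C[C:2](C)=[N+:9]=[N-:7].Clc1ccccc1C[C:4]#[CH:8]`

We begin with the ring of five atoms in which the bonds change: C2, N9, N7, C8 and C4. Let us put the whole step on the board: `C[C:2](C)=[N+:9]=[N-:7].Clc1ccccc1C[C:4]#[CH:8]>>C[C:2]1(C)[N:9]=[N:7][CH:8]=[C:4]1Cc1ccccc1Cl`. The step drawn here, read from left to right, is a 1,3-dipolar cycloaddition of a diazo compound to an alkyne.

Now we read the drawing. C2 carries two methyl groups and is doubly bonded to N9, which bears a formal positive charge, while the terminal N7 bears a formal negative charge. On the other partner, C8 is the terminal alkyne carbon with its hydrogen, and C4 carries a methylene group joined to a chlorinated benzene ring. C2-C4 forms and N7-C8 forms in the same step, so two new bonds close the ring. C2-N9 drops to a single bond. C4-C8 is drawn triple on the left and double on the right.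

So how high is the barrier of this step? And when we say "the barrier", which number do we mean? We need a convention before we can write anything down: unless something else is named, an energy here is an electronic energy at ωB97M-V/def2-TZVP on geometries from B3LYP-D3(BJ)/def2-SVP in the gas phase and a barrier is counted from the separated molecules. On that convention the step has a 13.2 kcal/mol barrier at ωB97M-V/def2-TZVP//B3LYP-D3(BJ)/def2-SVP in the gas phase, in electronic energy, above the separated molecules.

Let us walk from this bare electronic energy through the other kinds of energy. The next entry on the board is a 14.4 kcal/mol barrier at ωB97M-V/def2-TZVP//B3LYP-D3(BJ)/def2-SVP in the gas phase, in electronic energy with zero-point energy, above the separated molecules. Enthalpy comes with a 13.8 kcal/mol barrier at ωB97M-V/def2-TZVP//B3LYP-D3(BJ)/def2-SVP in the gas phase, in enthalpy, above the separated molecules.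

The free energy of activation is the free-energy difference between the transition state and the reactants in their standard state, the quantity that enters the rate expression.

For the step we write down a 26.6 kcal/mol barrier at ωB97M-V/def2-TZVP//B3LYP-D3(BJ)/def2-SVP in the gas phase, in free energy (harmonic, 1 atm), above the separated molecules. A treatment of the low modes gives a 27.9 kcal/mol barrier at ωB97M-V/def2-TZVP//B3LYP-D3(BJ)/def2-SVP in the gas phase, in free energy (low modes after Grimme, 1 atm), above the separated molecules. A change of standard state brings us to a 24.7 kcal/mol barrier at ωB97M-V/def2-TZVP//B3LYP-D3(BJ)/def2-SVP in the gas phase, in free energy (harmonic, 1 M), above the separated molecules. With both changes in place we have a 26.0 kcal/mol barrier at ωB97M-V/def2-TZVP//B3LYP-D3(BJ)/def2-SVP in the gas phase, in free energy (low modes after Grimme, 1 M), above the separated molecules.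

Now we keep the structures and vary the method. Level after level on the same structures (the saddle point and the minima on both sides, from B3LYP-D3(BJ)/def2-SVP), the barrier in electronic energy above the separated molecules in the gas phase reads 9.2 kcal/mol at B3LYP-D3(BJ)/def2-SVP, 19.0 kcal/mol at B3LYP/6-31G(d), 9.0 kcal/mol at PBE0-D3(BJ)/def2-SVP, 15.0 kcal/mol at ωB97X-D/def2-TZVP and 13.2 kcal/mol at ωB97M-V/def2-TZVP. Three comparisons with the level of the geometry go up beside that row. First, in electronic energy in the gas phase, the change from B3LYP-D3(BJ)/def2-SVP to B3LYP/6-31G(d)//B3LYP-D3(BJ)/def2-SVP raises the barrier, counted from the separated molecules, by 9.8 kcal/mol. Second, in electronic energy in the gas phase, the change from B3LYP-D3(BJ)/def2-SVP to PBE0-D3(BJ)/def2-SVP//B3LYP-D3(BJ)/def2-SVP moves the barrier, counted from the separated molecules, by 0.2 kcal/mol: the two values count as about the same. Third, in electronic energy in the gas phase, the change from B3LYP-D3(BJ)/def2-SVP to ωB97X-D/def2-TZVP//B3LYP-D3(BJ)/def2-SVP raises the barrier, counted from the separated molecules, by 5.8 kcal/mol.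

The medium comes last on our list. Going from the gas phase to a conductor-like polarizable continuum model of acetonitrile at B3LYP-D3(BJ)/def2-SVP, in electronic energy, raises the barrier, counted from the separated molecules, by 1.8 kcal/mol. A second entry joins it: going from the gas phase to the SMD (solvation model based on density) continuum model of acetonitrile at B3LYP-D3(BJ)/def2-SVP, in electronic energy, raises the barrier, counted from the separated molecules, by 1.8 kcal/mol. One more entry completes the column: going from the gas phase to the SMD (solvation model based on density) continuum model of toluene at B3LYP-D3(BJ)/def2-SVP, in electronic energy, raises the barrier, counted from the separated molecules, by 1.6 kcal/mol.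

And where does the step lead? The path ends with a -49.2 kcal/mol reaction energy at B3LYP-D3(BJ)/def2-SVP in the gas phase, in electronic energy, between the minima at the two ends of the path. The calculation reports a -54.2 kcal/mol reaction energy at ωB97M-V/def2-TZVP//B3LYP-D3(BJ)/def2-SVP in the gas phase, in electronic energy, between the minima at the two ends of the path.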